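`C/[N:1]=[N+:2](\C)[N-:7]C.FC(F)(F)[C:9]#[CH:6]>>C[N:1]1[N:2](C)[N:7](C)[C:9](C(F)(F)F)=[CH:6]1`

`C/[N:1]=[N+:2](\C)[N-:7]C.Cl[C:9]#[CH:6]>>C[N:1]1[N:2](C)[N:7](C)[C:9](Cl)=[CH:6]1`

The pair shown is made of two reactions of a single class: from left to right as drawn, a 1,3-dipolar cycloaddition of an azimine to an alkyne each time.

One group separates the two reactions: the trifluoromethyl member carries a trifluoromethyl group on C9, and the chloro member carries a chlorine atom on C9. On the left-hand side of each reaction stand two separate molecules. One is the azimine, a chain of the three nitrogen atoms N1, N2 and N7, each bearing a methyl group, with a double bond N1-N2, a formal positive charge on N2 and a formal negative charge on N7. The other is the alkyne, with the triple bond C6-C9 and a hydrogen atom on C6. The right-hand side of each reaction is one molecule, a five-membered ring of N1, N2, N7, C9 and C6 with no formal charges. The new bonds N1-C6 and N7-C9 form, and no drawn bond breaks. N1-N2 drops to a single bond, and C6-C9 is a double bond on the right-hand side. On both sides the changed group sits directly on C9, an atom whose bonds change; in the ring, that places it next to N7 and C6.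

The structures of reactants and products were optimised once, in the gas phase, and both media use them; for both members the reaction energy is taken between the separate, relaxed molecules of the two sides, right-hand side less left-hand side; the reaction energies compared are electronic ones, from the single level B3LYP-D3(BJ)/def2-SVP; lower means more negative or less positive, and a lower member is named only where the two differ by more than 1.0 kcal/mol.

The reaction energies in the gas phase are -61.2 kcal/mol (the trifluoromethyl member) and -59.3 kcal/mol (the chloro member): the trifluoromethyl member is lower in reaction energy by 1.9 kcal/mol.

Taken in a conductor-like polarizable continuum model of acetonitrile, the reaction energy is -56.6 kcal/mol in the trifluoromethyl member's case and -54.7 kcal/mol in the chloro member's; the trifluoromethyl member's reaction energy is the lower of the two, by 1.9 kcal/mol.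

The difference, the chloro member's reaction energy less the trifluoromethyl member's, is itself a reaction energy: that of a formal exchange, the chloro member's reaction run forwards and the trifluoromethyl member's run backwards.

On going from the gas phase to the conductor-like model of acetonitrile the reaction energy of the trifluoromethyl member shifts by +4.6 kcal/mol, the one of the chloro member by +4.6 kcal/mol: the difference stays at +1.9 kcal/mol, the same to the tenth.

Within the class (570 counted pairs from 377 reactions), a reaction energy shifts by 6.7 kcal/mol in the median, a difference by 1.4 kcal/mol (sizes only); eight in ten differences change by 3.1 kcal/mol at most; of 447 pairs with a lower member in the gas phase, that member is still the lower in the conductor-like model of acetonitrile in 399, the other one in 4, and the call is too close in 44; this pair is part of that count.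

For a pair of the class that was not counted, take the difference as it stands in the gas phase and use that value in the conductor-like model of acetonitrile: eight pairs out of ten stay within 3.1 kcal/mol; in 399 of the 447 ranked pairs the lower member stays the same; for a single reaction energy the median shift is 6.7 kcal/mol, two times the difference's 1.4 kcal/mol or more; the counts compare one setting with the other and give no verdict on the continuum model.

The rule holds exactly here: the difference is the same to the tenth at both settings; and the trifluoromethyl member keeps the lower reaction energy from the gas phase to the conductor-like model of acetonitrile.

How often such an estimate holds was counted on some computed cases of the class; for further cases it may hold less often.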